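Which groups sit on the reacting atoms of `O=c1o[c:3](-c2ccccc2)[cH:9][cH:1][cH:5]1.Cl[C:8]#[CH:2]>>O=C1O[C@@:3]2(c3ccccc3)[CH:9]=[CH:1][C@@H:5]1[CH:2]=[C:8]2Cl`?

The step drawn here, read from left to right, is a Diels-Alder reaction of a 2-pyrone with an alkyne.

The pyrone ring holds an oxygen atom, and a carbonyl group stands on the carbon next to that oxygen. C3 stands on the other side of the ring oxygen and carries a phenyl group; its remaining ring neighbour is C9. C5 carries one hydrogen and is bonded to the carbonyl carbon and to C1. In the alkyne, a triple bond joins C8, which carries chlorine, to C2, which carries hydrogen.

Which bonds form? Two: C5-C2 closes between the ring carbon next to the carbonyl group and the hydrogen-bearing alkyne carbon, and C3-C8 closes between the phenyl-bearing carbon and the chlorine-bearing alkyne carbon.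

What becomes of the bonds already there? In the pyrone, C5-C1 drops to a single bond, C9-C3 drops to a single bond, and C1-C9 rises to a double bond. In the alkyne, C2-C8 drops to a double bond.

What skeleton results? The product is a bicyclic lactone with C3 and C5 as bridgeheads, linked by three bridges of two atoms each: the ring oxygen with the carbonyl carbon, C9 with C1, and C8 with C2.

Nothing was optimised in a solvent model: the gas-phase geometries are kept, and the energy in such a model is computed on them as they are; the barriers told here are electronic energies, all at B3LYP-D3(BJ)/def2-SVP; every barrier is taken from the separated molecules.

This step has a barrier of 18.6 kcal/mol in the gas phase and one of 19.2 kcal/mol in a conductor-like polarizable continuum model of toluene; the shift with the change of medium is +0.6 kcal/mol.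

Across the 389 steps counted in this class, the barrier shifts by a median of +0.7 kcal/mol, in eight of ten steps by +0.3 kcal/mol to +1.2 kcal/mol; this step, itself counted, lies within that span.

When a further step of the class is taken up, the barrier in the conductor-like model of toluene is estimated as the one in the gas phase plus 0.7 kcal/mol; the margin that goes with the estimate is 0.5 kcal/mol, the farthest that the span runs from its median; what the margin covers is the shift's spread among the counted steps, not a model's error; with 0.5 kcal/mol of margin on 0.7 kcal/mol, eight cases of ten share the sign of the shift, while its size runs from +0.3 kcal/mol to +1.2 kcal/mol.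

For the step at hand, 18.6 kcal/mol plus 0.7 kcal/mol gives 19.3 kcal/mol, while the conductor-like model of toluene gives 19.2 kcal/mol, so that 0.1 kcal/mol lies between the two, inside the margin; with nothing added the gap would be 0.6 kcal/mol.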